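The bonds to be made and broken are read off the labelled reaction `Cl[C:8]#[N+:3][O-:2].COC(=O)[C:4]#[C:1]c1ccccc1>>COC(=O)[c:4]1[o:2][n:3][c:8](Cl)[c:1]1-c1ccccc1`. The step drawn here, read from left to right, is a 1,3-dipolar cycloaddition of a nitrile oxide to an alkyne. Two bonds form, C8-C1 and O2-C4, and no drawn bond breaks. On the left stand two molecules. The nitrile oxide is a chain of O2, N3 and C8: O2 carries the formal negative charge, N3 carries the formal positive charge, and C8 is joined to N3 by a triple bond and bears a chlorine atom. The alkyne is methyl phenylpropiolate: C1 and C4 are joined by a triple bond, C1 bears a phenyl group, and C4 bears a methyl ester group through its carbonyl carbon. The two ends of this alkyne are different, and the drawn product is one of the two orientations open to the pair. On the right stands a single neutral molecule, which holds every atom of both reactants. Its five-membered ring runs through O2, N3, C8, C1 and C4. With this ring written in alternating bonds, C8-N3 and C1-C4, each triple on the left, are double bonds. The carbon bearing the ester group, C4, is the one bonded to O2, and the carbon bearing the phenyl group, C1, is the one bonded to C8. The chlorine atom on C8 places a substituent on the ring carbon next to N3. One set of geometries, optimised at B3LYP-D3(BJ)/def2-SVP, serves both levels; electronic energies in the gas phase are used throughout; by reaction energy is meant the difference between the separate, relaxed molecules of the two sides. For this step the calculation gives a reaction energy of -87.2 kcal/mol at M06-2X/def2-TZVP and of -92.7 kcal/mol at ωB97M-V/def2-TZVP, a shift of -5.5 kcal/mol. Among the 231 steps counted for this class, the median shift is -4.8 kcal/mol and eight of ten fall between -5.4 kcal/mol and -3.9 kcal/mol; among those counted, this step lies under that span. For a further step of this class, the reaction energy at ωB97M-V/def2-TZVP is estimated as the one at M06-2X/def2-TZVP less 4.8 kcal/mol; the margin is 0.9 kcal/mol (how far the span above reaches from its median); that margin is on the change of level alone. On this step: -87.2 kcal/mol less 4.8 kcal/mol gives -92.0 kcal/mol, against -92.7 kcal/mol at ωB97M-V/def2-TZVP; the difference, 0.7 kcal/mol, is inside the margin; since the margin is the span's longer side, a step beyond the end nearer the median can still lie inside it.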